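The question is what the step `[cH:1]1[cH:7][cH:4][n:6]([CH3:8])[cH:9]1>>[CH:1]1=[CH:7][C@H:4]([CH3:8])[N:6]=[CH:9]1` costs in energy and how its bonds stand at the top of the path.

On seeing the structures the forecaster pictured a shift of the methyl carbon C8 from the ring nitrogen N6 to the adjacent ring carbon C4. It expected a passage in which C8 would hold partial bonds to both of these atoms at once. As drawn, the reactant is a five-membered ring with N6 between C4 and C9, and the methyl group stands on N6. In the product the methyl group stands on C4, which also bears one hydrogen. C8-C4 forms and C8-N6 breaks.

The forecaster reasoned that the reactant ring was aromatic and that the product ring was not. It reasoned that the product would keep only a carbon-nitrogen double bond conjugated with one carbon-carbon double bond. The forecaster concluded that the step should therefore be strongly uphill. The forecaster argued that a shift over this edge should be intrinsically costly, because the migrating carbon would have little electron deficiency to stabilise its two partial bonds. The forecaster judged that the lone pair on N6 would help only slightly. The forecaster expected a barrier well above the reaction energy.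

For the geometry, C8 was expected to stand roughly equidistant from the two ring atoms. The forecaster reasoned that C8-C4 should be slightly longer than C8-N6, since a carbon-carbon bond would be longer than a carbon-nitrogen bond. It also reasoned that the nitrogen would still grip the methyl group more tightly as the group left. The forecaster concluded that the transition state should lie late, because the step would be climbing out of an aromatic ring.

For the energies that come next, energies are given in electronic energy at ωB97M-V/def2-TZVP//B3LYP-D3(BJ)/def2-SVP in the gas phase, unless something else is named, and a barrier is counted from the minimum at the reactant end of the path. The top of the path carries a single imaginary frequency of 773i cm-1, and the path has a single stage. The balance of the step stands as a reaction energy in electronic energy between the minima at the two ends of the path at ωB97M-V/def2-TZVP//B3LYP-D3(BJ)/def2-SVP in the gas phase that comes to 9.9 kcal/mol. Keeping the structures of the saddle point and of the minima on both sides as B3LYP-D3(BJ)/def2-SVP gave them, the barrier in electronic energy above the minimum at the reactant end of the path in the gas phase is 65.2 kcal/mol at B3LYP-D3(BJ)/def2-SVP, 62.6 kcal/mol at M06-2X/def2-TZVP and 62.0 kcal/mol at ωB97M-V/def2-TZVP. The blind forecast of 65.0 kcal/mol for the barrier in electronic energy above the minimum at the reactant end of the path at ωB97M-V/def2-TZVP//B3LYP-D3(BJ)/def2-SVP in the gas phase lies 3.0 kcal/mol over the calculated value.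

The geometry comes next, one bond at a time. The bond to nitrogen runs from a C8-N6 distance of 1.45 Å at the reactant end of the path to a C8-N6 distance of 1.92 Å at the transition state. The forecast of 1.95 Å for C8-N6 is 0.03 Å longer than the calculated value and counts as a hit. On the side of the ring carbon, the calculation has a C8-C4 distance of 1.53 Å at the product end of the path, set beside a C8-C4 distance of 1.98 Å at the transition state. The forecast of 2.05 Å for C8-C4 is 0.07 Å longer than the calculated value and counts as a hit.

Bond orders and charges can now say how the electrons are shared out, and charges are IAO charges and bond orders are Wiberg bond orders in the IAO basis, at B3LYP-D3(BJ)/def2-SVP. The two bonds to the migrating carbon carry a bond order of 0.44 for C8-C4 at the transition state and a bond order of 0.46 for C8-N6. The ring takes part as well. In the product N6-C9 and C1-C7 are double bonds, while C7-C4 and C9-C1 are single bonds. The pair drawn double there stands at a bond order of 1.40 for N6-C9 at the transition state and a bond order of 1.44 for C1-C7. The pair drawn single stands at a bond order of 1.38 for C7-C4 and a bond order of 1.42 for C9-C1.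

The charges concern the three atoms around the shift. The migrating carbon runs from a charge of -0.28 e on C8 at the reactant end of the path to a charge of -0.27 e on C8 at the transition state. The ring nitrogen runs from a charge of -0.06 e on N6 at the reactant end of the path to a charge of -0.24 e on N6 at the transition state. The receiving ring carbon runs from a charge of -0.11 e on C4 at the reactant end of the path to a charge of -0.02 e on C4 at the transition state.

How far have the two bonds to the migrating carbon come? C8-C4 stands at 44% of its change in bond order, and C8-N6 stands at 55% of its change in bond order. The two forming and breaking bonds have made 49% of their change in bond order on average. On where this structure sits along the path, the blind forecast that the transition state would be late does not hold: this is a central transition state.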